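Which groups sit at the reacting atoms? The dipole `[CH2:8]=[NH+:6][CH2-:4]` is common to both members, with N6 between its end carbons C4 and C8. Its partner is `[CH2:3]=[CH:5]NC(C)=O` in the acetamido member and `[CH2:3]=[CH:5]C(C)(C)C` in the tert-butyl member. C3, the terminal alkene carbon, carries no group, and the one change stands on C5, an atom that gains a bond: the amide nitrogen in one member, the central carbon of the tert-butyl group in the other. The acetamido step as drawn is `[CH2:8]=[NH+:6][CH2-:4].CC(=O)N[CH:5]=[CH2:3]>>CC(=O)N[C@H:5]1[CH2:4][NH:6][CH2:8][CH2:3]1`. C8-C3 and C4-C5 form, and a ring of five atoms closes.

What would the change do to the barrier? From the structures one would expect the lone pair on the amide nitrogen to push electron density toward C3. The forecaster reasoned that C8 should attack C3 and that C4 should pair with C5. It thought the carbonyl oxygen would pull the partners together through a contact with the proton on N6. The forecaster judged that the tert-butyl group would offer no such charge match and would meet repulsion from the hydrogens on C4 and N6. The forecaster concluded that the acetamido member should have the lower barrier, and it guessed a value for the gap.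

Energies are given in electronic energy at ωB97M-V/def2-TZVP//B3LYP-D3(BJ)/def2-SVP in the gas phase and a barrier is counted from the separated molecules, unless something else is named. Which member comes out with the lower barrier? The blind forecast that the acetamido member would have the lower barrier holds: the barrier in electronic energy above the separated molecules at ωB97M-V/def2-TZVP//B3LYP-D3(BJ)/def2-SVP in the gas phase for the acetamido member, 0.4 kcal/mol, is lower than that for the tert-butyl member, 2.1 kcal/mol. What size has the gap between them? The barrier in electronic energy above the separated molecules at ωB97M-V/def2-TZVP//B3LYP-D3(BJ)/def2-SVP in the gas phase of the acetamido member lies 1.7 kcal/mol below that of the tert-butyl member. The blind forecast of 5.0 kcal/mol for the gap by which the acetamido member would lie below the other, both barriers taken in electronic energy above the separated molecules at ωB97M-V/def2-TZVP//B3LYP-D3(BJ)/def2-SVP in the gas phase, came out 3.3 kcal/mol too large.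

What has to be known next is what each transition state looks like. The new bond at the changed atom is C4-C5, the other new bond C8-C3. How long is each? C4-C5 at the transition state of the acetamido member, 2.53 Å, is longer than C8-C3, 2.44 Å. C8-C3 at the transition state of the tert-butyl member, 2.47 Å, is shorter than C4-C5, 2.54 Å.

A distance leaves open how far each bond has come. The bond orders are of Wiberg's kind, in the IAO basis, at B3LYP-D3(BJ)/def2-SVP. Is either bond further along in a member? At the transition state of the acetamido member, C8-C3 and C4-C5 are about equally far along, and C8-C3 and C4-C5 are about equally far along at the transition state of the tert-butyl member. What else can be compared at the saddle point? The two members are about the same in the C4-C5 distance, the mean share of their change in bond order that the two forming bonds have made and the synchronicity, all at the transition state. And its position on the path? The transition state is early in both members.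

Where does the step end? The reaction energy in electronic energy between the separate, relaxed molecules of the two sides at ωB97M-V/def2-TZVP//B3LYP-D3(BJ)/def2-SVP in the gas phase for the tert-butyl member, -72.1 kcal/mol, and that for the acetamido member, -71.2 kcal/mol, are about the same.

One check remains: how far does the effect hang on the method? The barrier in electronic energy above the separated molecules at B3LYP-D3(BJ)/def2-SVP in the gas phase for the acetamido member, -2.9 kcal/mol, is lower than that for the tert-butyl member, -0.4 kcal/mol.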